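`C[SiH:5](C)[C:3](c1ccoc1)=[O:6]`

Let us begin with what the drawing gives us. C3 is a carbonyl carbon, double-bonded to O6 and single-bonded to the silicon Si5. Si5 carries two methyl groups and one hydrogen. The molecule also holds a furan ring, with five atoms in the ring and one of them an oxygen. That ring is bonded to C3. Here is the step: `C[SiH:5](C)[C:3](c1ccoc1)=[O:6]>>C[SiH:5](C)[O:6][C:3]c1ccoc1`.

As drawn, from left to right, this step is a 1,2-shift of silicon from carbon to oxygen in an acylsilane.

Reading across the arrow, we see Si5-C3 break and Si5-O6 form. C3-O6 drops to a single bond. On the right, C3 has two neighbours, O6 and a ring carbon, and Si5 still has its two methyl groups and its hydrogen. How high is the saddle point for this passage of silicon from one atom to its neighbour? And how far does that number differ from one level to another?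

The saddle point and the minima on both sides were optimised at B3LYP-D3(BJ)/def2-SVP, and every other level here is a single point on those geometries. Energies are given in electronic energy at B3LYP-D3(BJ)/def2-SVP in the gas phase, unless something else is named, and a barrier is counted from the reactant at its lowest located minimum.

We note the shifts before we write any barrier on the board, and we begin with a change of basis set alone. In electronic energy in the gas phase, the change from B3LYP-D3(BJ)/def2-SVP to B3LYP-D3(BJ)/def2-TZVP//B3LYP-D3(BJ)/def2-SVP lowers the barrier, counted from the reactant at its lowest located minimum, by 3.2 kcal/mol. Now we change the method's name as well. In electronic energy in the gas phase, the change from B3LYP-D3(BJ)/def2-SVP to ωB97M-V/def2-TZVP//B3LYP-D3(BJ)/def2-SVP lowers the barrier, counted from the reactant at its lowest located minimum, by 6.9 kcal/mol. One level remains on our list. In electronic energy in the gas phase, the change from B3LYP-D3(BJ)/def2-SVP to ωB97X-D/def2-TZVP//B3LYP-D3(BJ)/def2-SVP lowers the barrier, counted from the reactant at its lowest located minimum, by 3.8 kcal/mol.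

Now the barriers themselves, in the same order, beginning with the geometry's own level. The calculation gives a barrier of 37.3 kcal/mol above the reactant at its lowest located minimum, in electronic energy at B3LYP-D3(BJ)/def2-SVP in the gas phase. The first single point yields a barrier of 34.1 kcal/mol above the reactant at its lowest located minimum, in electronic energy at B3LYP-D3(BJ)/def2-TZVP//B3LYP-D3(BJ)/def2-SVP in the gas phase. On the next line of the board we write a barrier of 30.4 kcal/mol above the reactant at its lowest located minimum, in electronic energy at ωB97M-V/def2-TZVP//B3LYP-D3(BJ)/def2-SVP in the gas phase. The final line carries a barrier of 33.5 kcal/mol above the reactant at its lowest located minimum, in electronic energy at ωB97X-D/def2-TZVP//B3LYP-D3(BJ)/def2-SVP in the gas phase.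

What energy separates the two ends of the arrow, with C3 down to two neighbours on the right? We start again from the geometry's own level, where the calculation has a reaction energy of 31.4 kcal/mol between the reactant and the product, each at its lowest located minimum, in electronic energy at B3LYP-D3(BJ)/def2-SVP in the gas phase. The next entry is a reaction energy of 28.1 kcal/mol between the reactant and the product, each at its lowest located minimum, in electronic energy at B3LYP-D3(BJ)/def2-TZVP//B3LYP-D3(BJ)/def2-SVP in the gas phase. Beneath it we write a reaction energy of 24.9 kcal/mol between the reactant and the product, each at its lowest located minimum, in electronic energy at ωB97M-V/def2-TZVP//B3LYP-D3(BJ)/def2-SVP in the gas phase. The list closes with a reaction energy of 28.5 kcal/mol between the reactant and the product, each at its lowest located minimum, in electronic energy at ωB97X-D/def2-TZVP//B3LYP-D3(BJ)/def2-SVP in the gas phase.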